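Two diazo compounds differ at one atom. `CC(C)(C)C=[N+]=[N-]` carries a tert-butyl group on its diazo carbon, and `C[Si](C)(C)C=[N+]=[N-]` carries a trimethylsilyl group there. Both meet the alkyne `CC#Cc1ncco1`, which has a methyl group on one alkyne carbon and an oxazole ring on the other. With the atoms labelled, the tert-butyl case is drawn as `CC(C)(C)[CH:2]=[N+:1]=[N-:9].C[C:5]#[C:4]c1ncco1>>CC(C)(C)[C@@H:2]1[N:1]=[N:9][C:4](c2ncco2)=[C:5]1C`. The diazo carbon is C2 and the terminal nitrogen is N9, while C5 bears the methyl group and C4 bears the ring. C2-C5 and N9-C4 are the new bonds, and C2, N1, N9, C4 and C5 end up in one ring. The varied group stands on C2, an atom that gains a bond.

What should this change do to the barrier? The forecaster reasoned that the height of the diazo carbon's occupied orbital and the approach of the group on C2 to the methyl on C5 would govern the barrier. It argued that the carbon-silicon bond would release electrons toward C2 and should make C2 a better nucleophile toward C5. It reasoned that the longer carbon-silicon bond would keep the methyls on silicon farther from the methyl on C5, while the methyls of the tert-butyl group would press against it. The forecaster concluded that the trimethylsilyl member would have the lower barrier by a stated gap.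

Unless something else is named, an energy here is an electronic energy at ωB97M-V/def2-TZVP on geometries from B3LYP-D3(BJ)/def2-SVP in the gas phase and a barrier is counted from the complex of the two partners. The blind forecast that the trimethylsilyl member would have the lower barrier does not hold: the barrier in electronic energy above the complex of the two partners at ωB97M-V/def2-TZVP//B3LYP-D3(BJ)/def2-SVP in the gas phase for the tert-butyl member, 21.2 kcal/mol, is lower than that for the trimethylsilyl member, 24.3 kcal/mol. On the size of the gap, the blind forecast of 2.0 kcal/mol for the gap by which the trimethylsilyl member would lie below the other, both barriers taken in electronic energy above the complex of the two partners at ωB97M-V/def2-TZVP//B3LYP-D3(BJ)/def2-SVP in the gas phase, came out 5.1 kcal/mol too large. With the group on C2 as the one change, the barrier in electronic energy above the complex of the two partners at ωB97M-V/def2-TZVP//B3LYP-D3(BJ)/def2-SVP in the gas phase of the tert-butyl member lies 3.1 kcal/mol below that of the trimethylsilyl member.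

What do the two transition states look like? By bond order is meant the Wiberg bond order in the IAO basis, by charge the IAO charge, at B3LYP-D3(BJ)/def2-SVP. On the position along the path, the transition state is early in both members. C2-C5 has the varied group at one end, and N9-C4 is the other new bond. For these two bonds and three of the reacting atoms, the two members are about the same in the share of its change in bond order that C2-C5 has made, the share of its change in bond order that N9-C4 has made, the charge on N9, the charge on C5 and the charge on C4, all at the transition state. At C2 itself, the charge on C2 at the transition state of the trimethylsilyl member, -0.41 e, is more negative than that at the transition state of the tert-butyl member, -0.14 e.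

Where does the step end? The reaction energy in electronic energy between the minima at the two ends of the path at ωB97M-V/def2-TZVP//B3LYP-D3(BJ)/def2-SVP in the gas phase for the trimethylsilyl member, -53.3 kcal/mol, and that for the tert-butyl member, -54.2 kcal/mol, are about the same.

One further pair of barriers comes from the method that supplied the geometries. The tert-butyl member has a barrier for the tert-butyl member of 20.0 kcal/mol in electronic energy above the complex of the two partners at B3LYP-D3(BJ)/def2-SVP in the gas phase. The trimethylsilyl member has a barrier for the trimethylsilyl member of 23.0 kcal/mol in electronic energy above the complex of the two partners at B3LYP-D3(BJ)/def2-SVP in the gas phase.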